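`[CH2:9]=[N+:2]=[N-:6].CCO[C:3]#[CH:1]`

Let us start with what is on the board. The alkyne carbon C3 carries the ethoxy group through its oxygen, and its partner C1 carries one hydrogen. In the other molecule, C9 is a methylene end bonded to the central N2, and N6 is the terminal nitrogen, bearing no group at all. Here is the step as drawn: `[CH2:9]=[N+:2]=[N-:6].CCO[C:3]#[CH:1]>>CCO[C:3]1=[CH:1][CH2:9][N:2]=[N:6]1`.

The step drawn here, read from left to right, is a 1,3-dipolar cycloaddition of a diazo compound to an alkyne.

Reading the two sides, we see two bonds form, C9-C1 and N6-C3. The ethoxy group stands on the carbon that meets N6, and the methylene end meets C1. C9-N2 drops to a single bond, and C1-C3 is triple on the left and double on the right.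

We have the saddle point, where the reacting atoms form a ring of five atoms, and the minima on both sides, all optimised at B3LYP-D3(BJ)/def2-SVP. How high does the saddle point stand above the two molecules? And how far does that number differ when we keep these structures and change the level?

Unless something else is named, an energy here is an electronic energy at B3LYP-D3(BJ)/def2-SVP in the gas phase and a barrier is counted from the separated molecules. We begin where the geometry was found: the calculation finds a 14.0 kcal/mol barrier at B3LYP-D3(BJ)/def2-SVP in the gas phase, in electronic energy, above the separated molecules. The two sides of the step are separated by a reaction energy of -64.1 kcal/mol at B3LYP-D3(BJ)/def2-SVP in the gas phase, in electronic energy, between the separate, relaxed molecules of the two sides.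

Now we keep the structures and take single points. The first of these carries a 17.5 kcal/mol barrier at B3LYP/6-31G(d)//B3LYP-D3(BJ)/def2-SVP in the gas phase, in electronic energy, above the separated molecules. For the same structures we also have a reaction energy of -64.3 kcal/mol at B3LYP/6-31G(d)//B3LYP-D3(BJ)/def2-SVP in the gas phase, in electronic energy, between the separate, relaxed molecules of the two sides. From B3LYP-D3(BJ)/def2-SVP to B3LYP/6-31G(d)//B3LYP-D3(BJ)/def2-SVP the barrier, counted from the separated molecules, rises by 3.5 kcal/mol; both barriers are in electronic energy in the gas phase.

What does PBE0-D3(BJ)/def2-TZVP make of the saddle point? We get a 15.5 kcal/mol barrier at PBE0-D3(BJ)/def2-TZVP//B3LYP-D3(BJ)/def2-SVP in the gas phase, in electronic energy, above the separated molecules, and for the whole step a reaction energy of -69.5 kcal/mol at PBE0-D3(BJ)/def2-TZVP//B3LYP-D3(BJ)/def2-SVP in the gas phase, in electronic energy, between the separate, relaxed molecules of the two sides. From B3LYP-D3(BJ)/def2-SVP to PBE0-D3(BJ)/def2-TZVP//B3LYP-D3(BJ)/def2-SVP the barrier, counted from the separated molecules, rises by 1.5 kcal/mol; both barriers are in electronic energy in the gas phase.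

And M06-2X/6-311+G(d,p)? Here we find a 17.8 kcal/mol barrier at M06-2X/6-311+G(d,p)//B3LYP-D3(BJ)/def2-SVP in the gas phase, in electronic energy, above the separated molecules, along with a reaction energy of -63.0 kcal/mol at M06-2X/6-311+G(d,p)//B3LYP-D3(BJ)/def2-SVP in the gas phase, in electronic energy, between the separate, relaxed molecules of the two sides. From B3LYP-D3(BJ)/def2-SVP to M06-2X/6-311+G(d,p)//B3LYP-D3(BJ)/def2-SVP the barrier, counted from the separated molecules, rises by 3.8 kcal/mol; both barriers are in electronic energy in the gas phase.

Two single points remain, and the first of them yields a 17.3 kcal/mol barrier at ωB97X-D/def2-SVP//B3LYP-D3(BJ)/def2-SVP in the gas phase, in electronic energy, above the separated molecules, and for the step a reaction energy of -69.6 kcal/mol at ωB97X-D/def2-SVP//B3LYP-D3(BJ)/def2-SVP in the gas phase, in electronic energy, between the separate, relaxed molecules of the two sides. From B3LYP-D3(BJ)/def2-SVP to ωB97X-D/def2-SVP//B3LYP-D3(BJ)/def2-SVP the barrier, counted from the separated molecules, rises by 3.3 kcal/mol; both barriers are in electronic energy in the gas phase. The second yields a 19.9 kcal/mol barrier at ωB97X-D/def2-TZVP//B3LYP-D3(BJ)/def2-SVP in the gas phase, in electronic energy, above the separated molecules, and for the step a reaction energy of -64.6 kcal/mol at ωB97X-D/def2-TZVP//B3LYP-D3(BJ)/def2-SVP in the gas phase, in electronic energy, between the separate, relaxed molecules of the two sides. From B3LYP-D3(BJ)/def2-SVP to ωB97X-D/def2-TZVP//B3LYP-D3(BJ)/def2-SVP the barrier, counted from the separated molecules, rises by 5.9 kcal/mol; both barriers are in electronic energy in the gas phase.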